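`O=[c:3]1[o:6][n:7][c:4](-[c:9]2ccccn2)[o:5]1>>O=[C:3]=[O:6].c1cc[c:9]([N:7]=[C:4]=[O:5])nc1`

`O=[c:3]1[o:6][n:7][c:4](-[c:9]2ccccc2F)[o:5]1>>O=[C:3]=[O:6].Fc1cccc[c:9]1[N:7]=[C:4]=[O:5]`

The two reactions drawn here belong to one class: read from left to right, each is a loss of carbon dioxide from a dioxazolone to an isocyanate (the Lossen type).

Both reactions start from the same five-membered ring, a dioxazolone with a carbonyl group. Around this ring, in the 2-pyridyl member and the 2-fluorophenyl member alike, C3 carries the carbonyl oxygen and is bonded to O5 and O6, O6 is bonded to N7, and C4 is bonded to N7 and O5. C4 also carries an aromatic ring, attached through C9. In both members three bonds break: N7-O6, C3-O5 and C9-C4. One bond forms, C9-N7. O6-C3 rises to a double bond, and C4-O5 rises to a double bond. The one group that is changed is the aromatic ring on C4: a pyridine ring in the 2-pyridyl member, a fluorobenzene ring in the 2-fluorophenyl member. This group sits directly on a reacting atom, and its attachment atom C9 is itself a reacting atom, which changes partner from C4 to N7. In the 2-pyridyl member the ring nitrogen stands next to C9; in the 2-fluorophenyl member the fluorine stands on the ring carbon next to C9. The products are carbon dioxide, containing C3 and O6, and an isocyanate that carries the aromatic ring on N7.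

All barriers here are electronic energies in the gas phase; at 1.0 kcal/mol or less a gap counts as too close to call; for either member a barrier is the height above the reactant at its lowest located minimum; the energies at both levels rest on the geometries optimised at B3LYP-D3(BJ)/def2-SVP.

At B3LYP/def2-SVP the barrier is 41.8 kcal/mol for the 2-pyridyl member and 40.7 kcal/mol for the 2-fluorophenyl member; between the two lies a gap of 1.1 kcal/mol, the 2-fluorophenyl member being the lower.

The barriers at B3LYP-D3(BJ)/def2-SVP are 41.5 kcal/mol for the 2-pyridyl member and 40.4 kcal/mol for the 2-fluorophenyl member: the two lie 1.1 kcal/mol apart, and the 2-fluorophenyl member has the lower barrier.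

The 2-pyridyl member's barrier moves by -0.3 kcal/mol from B3LYP/def2-SVP to B3LYP-D3(BJ)/def2-SVP, the 2-fluorophenyl member's by -0.3 kcal/mol; the gap, the 2-fluorophenyl member's barrier less the 2-pyridyl member's, stays at -1.1 kcal/mol: unchanged to the tenth.

Taking the counted pairs of the class together, 269 pairs of 190 reactions, 0.3 kcal/mol is the median size of a barrier's move and 0.1 kcal/mol that of a gap's; eight of ten gaps move by 0.2 kcal/mol or less; where the gap is called at B3LYP/def2-SVP, in 61 pairs, the order holds at B3LYP-D3(BJ)/def2-SVP in 48, turns in none and is too close to call in 13; this pair is one of those counted.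

Should a further pair of this class come up, carry the gap over from B3LYP/def2-SVP to B3LYP-D3(BJ)/def2-SVP unchanged and allow 0.2 kcal/mol, which covers eight cases of ten; the barriers themselves move at least twice as far: 0.3 kcal/mol in the median against 0.1 kcal/mol; what is counted is what the change of level does to a pair's gap, not the error of either level.

This pair's own move of the gap, 0.0 kcal/mol, lies within the 0.2 kcal/mol that covers eight cases of ten; and the order stands: the lower barrier is the 2-fluorophenyl member's at B3LYP/def2-SVP and at B3LYP-D3(BJ)/def2-SVP.

How often such an estimate holds was counted on some computed cases of the class; for further cases it may hold less often.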